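`[CoH:3]<-1(<-[P:5](c2ccccc2)(C)C)(<-[CH2:1]=[CH:4]1C[C@H](c1ncccc1)N[C@H](c1ccccc1)CO)(<-[C-]#[O+])<-[C-]#[O+]`

Both sides of the step keep the same side chain on C4, which ends in a pyridine ring, a secondary amine, a phenyl ring and an alcohol, and both keep the link between C1 and C4 and the phosphorus P5 on Co3. The step runs as follows: `[CoH:3]<-1(<-[P:5](c2ccccc2)(C)C)(<-[CH2:1]=[CH:4]1C[C@H](c1ncccc1)N[C@H](c1ccccc1)CO)(<-[C-]#[O+])<-[C-]#[O+]>>[Co:3](<-[P:5](C)(c1ccccc1)C)(<-[C-]#[O+])([CH2:1][CH2:4]C[C@H](c1ccccn1)N[C@@H](CO)c1ccccc1)<-[C-]#[O+]`.

The step is a hydride shift from cobalt to the inner carbon of a bound alkene. C4-H3 forms while Co3-H3 and Co3-C4 turn into an agostic contact. What stands on the metal? In the starting complex Co3 holds dimethylphenylphosphine and two carbon monoxide ligands. At the start the alkene is already lined up with the bond from Co3 to H3. On Co3, P5 starts beside H3, and at the end it still stands beside H3. The drawing leaves it out, but at the end H3 and C4 are still held by Co3, an agostic contact.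

Both energies and geometries were computed with a neural network potential named OrbMol v2; OrbMol v2 was fitted to ωB97M-V/def2-TZVPD, and a small network trained at that level on like steps corrected both geometries and energies. One arrangement of the ligands was computed. All three points were treated as singlets. The other steps of the cycle were not calculated. No other reactive group of the molecule was tried.

The forecaster was given the structures, the type of step, the method and a remark on the start, and no number. The forecaster reasoned that no ligand had to leave or rotate far, which left only a compact shift of H3 from Co3 to C4 while C1 stayed on the metal. It judged the bond from Co3 to H3 fairly weak and the hydride ready to migrate, and it expected a low barrier on those grounds. It reasoned that the bulk of P5 added some strain while the donation from P5 pushed electron density toward the hydride, and that these two influences largely cancelled. It expected a small penalty from the substituent on C4, the carbon receiving hydrogen, and it treated the amine, pyridine and hydroxyl groups as remote, a mere background of conformational effects. It judged the product an unsaturated alkyl that regained some stabilisation through an agostic contact, and it reasoned that the new bonds were partly offset by a lost coordination site, which left the step only mildly downhill. It pictured the saddle point as early and hydride-like, with strong agostic character, the bond from Co3 to H3 only slightly stretched and C4-H3 still long.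

What does the step cost? Gas-phase electronic energy is meant, counted from the first minimum. The calculation gives a climb of 3.5 kcal/mol to the saddle point and 8.7 kcal/mol for the reverse step. The barrier belongs to one initial conformer. The guess for the barrier, 7.0 kcal/mol, was 3.5 kcal/mol too high. Counted from the start, the final form is 5.2 kcal/mol lower. For end minus start the guess stood at -5.0 kcal/mol, 0.2 kcal/mol too high. The electronic energies hold no zero-point energy, while a hydrogen moves in this step.

How far has the hydrogen travelled along the path? At the transition state C4-H3 is 1.63 Å, in the second minimum 1.17 Å. On C4-H3 at the saddle point the forecaster gave 1.65 Å, which is 0.02 Å too long. Co3-H3 is 1.48 Å in the first minimum, 1.50 Å at the saddle and 1.76 Å in the second minimum. The forecast of 1.53 Å for Co3-H3 in the transition state came out 0.03 Å too long. Co3-C4 is 2.27 Å in the first minimum, 2.17 Å at the transition state and 2.24 Å in the second minimum. The former alkene carbons complete the picture. C4-C1 goes from 1.36 Å in the first minimum to 1.40 Å in the transition structure and to 1.51 Å in the second minimum. Co3-C1 is 2.08 Å at the saddle point and 1.96 Å in the second minimum. At the transition state the angle C1-Co3-H3 comes to 87°, and the angle Co3-H3-C4 is 87° at the saddle. Co3-P5 is 2.17 Å in the first minimum, 2.19 Å at the transition state and 2.19 Å in the second minimum. The calculation did not choose which carbon ends on cobalt; the drawing set it.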